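How far along its path does the saddle point of this step lie, `Br[C:3]([CH:10]=[C:5]=[O:6])=[O:9].C[C:4]#[CH:2]>>C[c:4]1[c:5](=[O:6])[cH:10][c:3](Br)[o:9][cH:2]1`, and does that go with the other steps of its kind?

Start with the bonds that have to be made and broken. O9-C2 forms and C5-C4 forms, and those are the two new bonds. Nothing breaks outright: every atom of the two molecules is still there on the right-hand side of the arrow. What the arrow asks of the other bonds is a change of order. Each new bond joins an atom of `O=C=CC(=O)Br` to an atom of `C#CC`. As drawn, from left to right, this step is a [4+2] cycloaddition of an alpha-oxoketene with an alkyne to a 4H-pyran-4-one.

Now take the two molecules one at a time. In the alpha-oxoketene, O9 is the carbonyl oxygen on C3, and C3 also bears the bromine. C10 bears one hydrogen and links C3 to C5. C5 is the central carbon of the ketene, with O6 as its oxygen. The alkyne is propyne: C2 is its terminal carbon, with one hydrogen, and C4 is its inner carbon, with the methyl group. The four atoms O9, C3, C10 and C5 enter the ring from the ketene, and the two atoms C2 and C4 enter it from the alkyne.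

Read round the product: O9, C2, C4, C5, C10, C3, and back to O9. That ring has six members. O9 ends up bonded to C2, the carbon with the hydrogen, and C5 ends up bonded to C4, the carbon with the methyl group. In the product the methyl group on C4 stands right beside the carbonyl carbon C5, and the hydrogen on C2 stands beside the ring oxygen O9.

The bonds of the old ketene chain shift as well, written with localised bonds. C3-C10 rises to a double bond. O9-C3 drops to a single bond, and C10-C5 drops to a single bond. C2-C4 drops from the triple bond of the alkyne to a double bond. The bond to O6 is drawn double on both sides of the arrow, with O6 outside the ring on C5. C3 keeps the bromine, right beside the ring oxygen O9, and C10 keeps its one hydrogen.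

At B3LYP-D3(BJ)/def2-SVP in the gas phase: electronic energies, counted from the complex of the two partners; a bond's progress is the share made of its change in Wiberg bond order between the path's two ends. 21.5 kcal/mol up to the saddle point, -46.4 kcal/mol from end to end of the path. The saddle point has O9-C2 at 2.24 Å (bond order 0.16) and C5-C4 at 2.05 Å (bond order 0.37). There the two forming bonds have come 25% of their way on the mean; in its class, 244 steps computed alike, the median is 24% and eight of ten lie between 15% and 27%: this step lies inside that span. These steps split at their median reaction energy, -58.4 kcal/mol: the more downhill half has its saddle points at a median of 23%, the other half at 25%: in this class the bonds have come less far at the saddle points of the more downhill steps; this step is of the less downhill half. Beside two other classes computed alike, from the most downhill on, each with its median reaction energy and the median of how far the bonds have come at its saddle points: this step's class, 244 steps: -58.4 kcal/mol, 24%; an uncatalysed four-centre hydrosilylation of an imine, 44 steps: -28.9 kcal/mol, 46%; a loss of dihydrogen from a cyclohexa-1,4-diene to an arene, 83 steps: -2.6 kcal/mol, 48%. Of every 100 steps of this step's class 0 have the bond in O9-C2's place further along at the saddle point, 67 the one in C5-C4's place, and in 33 the two are level or no call can be made; in this step C5-C4 is the further along. On a next step of this step's class allow for 9 points to either side of the class's median: eight of ten or more of its steps lie within that; less far the more downhill that next step is. This step's barrier is better taken from ωB97M-V/def2-TZVP, which on the same geometries gives 28.5 kcal/mol.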